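Read the groups at the reacting atoms off the reaction as drawn: `C/[N+:9]([CH2-:4])=[CH:5]/C#N.C/[CH:3]=[CH:6]/[N+](=O)[O-]>>C[N:9]1[CH2:4][C@@H:3](C)[C@H:6]([N+](=O)[O-])[C@H:5]1C#N`. The step drawn here, read from left to right, is a 1,3-dipolar cycloaddition of an azomethine ylide to an alkene.

What does the ylide carry? In `C/[N+:9]([CH2-:4])=[CH:5]/C#N` the central atom N9 bears a formal positive charge and a methyl group. One neighbour, C4, is a methylene end with a formal negative charge and two hydrogens. The other neighbour, C5, stands on a double bond to N9 and bears one hydrogen and a cyano group. The ends of the ylide are therefore C4 and C5, with N9 between them.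

What does the alkene carry? In `C/[CH:3]=[CH:6]/[N+](=O)[O-]` a double bond joins C3 and C6. C3 bears one hydrogen and a methyl group, and C6 bears one hydrogen and a nitro group. As drawn, the methyl and nitro groups stand trans across the double bond.

Which bonds change? Two bonds form. C5-C6 joins the cyano-bearing end of the ylide to the nitro-bearing carbon of the alkene. C4-C3 joins the methylene end of the ylide to the methyl-bearing carbon of the alkene. C6-C3 and C5-N9 each drop to a single bond.

What is new in the product? `C[N:9]1[CH2:4][C@@H:3](C)[C@H:6]([N+](=O)[O-])[C@H:5]1C#N` is a five-membered ring of one nitrogen and four carbons. N9 now bears its methyl group and no formal charge, and C4 is a ring methylene. C3, C6 and C5 are now stereocentres, bearing the methyl, nitro and cyano groups respectively.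

On geometries from B3LYP-D3(BJ)/def2-SVP throughout: electronic energies in the gas phase, with barriers from the complex of the two partners. A complex of the two molecules lies 13.8 kcal/mol below them at B3LYP-D3(BJ)/def2-SVP, and the saddle point 8.4 kcal/mol below them: counted from the separated molecules the barrier would be negative, so the barriers here count from the complex. Keep basis-set superposition in mind: with a double-zeta basis, partners that sit close use each other's basis functions, so the complex and the saddle point both come out a few kcal/mol too low relative to the separated molecules.

At B3LYP-D3(BJ)/def2-SVP this step's barrier is 5.4 kcal/mol, at ωB97M-V/def2-TZVP 6.5 kcal/mol: a move by +1.1 kcal/mol. Over 308 steps of the class, computed alike, that change has a median of +1.5 kcal/mol; its middle eight tenths run from +0.4 kcal/mol to +2.5 kcal/mol: this step lies inside that span. For a next step of this class computed alike: add the class's median to the barrier at B3LYP-D3(BJ)/def2-SVP and allow for 1.1 kcal/mol: in eight of ten or more of these steps the sum lay that near the barrier at ωB97M-V/def2-TZVP. This step's own sum, 6.9 kcal/mol, misses its barrier at ωB97M-V/def2-TZVP by 0.4 kcal/mol: within the allowance; without the median added the miss is 1.1 kcal/mol; this step is itself among the 308 steps counted.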